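`CO[C:9]1=[C:8](Br)[C@@H:2]2CC[C@H:6]1[C:1]2=[O:3]`

Keep your eye on C2-C1 and C6-C1, and on C2-C8, C9-C6, C8-C9 and C1-O3, as you read this reaction: `CO[C:9]1=[C:8](Br)[C@@H:2]2CC[C@H:6]1[C:1]2=[O:3]>>CO[C:9]1=[CH:6]CC[CH:2]=[C:8]1Br.[C-:1]#[O+:3]`. The step drawn here, read from left to right, is a cheletropic loss of carbon monoxide from a cyclic ketone to a diene.

What is the starting molecule? It is a bicyclic ketone. A ring of six carbons runs through C2, C8, C9, C6 and two methylene carbons, and the carbonyl carbon C1 spans that ring as a bridge of one atom, bonded to C2 and to C6. What sits on these atoms? C2 and C6 are the two bridgehead carbons; each bears one hydrogen, and each is drawn as a stereocentre. C8 and C9 are joined by a double bond. C8 carries a bromine atom, C9 carries a methoxy group, and O3 is the carbonyl oxygen on C1. The two methylene carbons link C2 to C6 and carry hydrogens alone.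

Which bonds break? C2-C1 and C6-C1 break, and these are the two bonds that hold the carbonyl carbon to the ring. And what has to be made? You will find no new pair of bonded atoms here; the change lies in the orders of bonds already drawn. C2-C8 rises to a double bond, and C9-C6 rises to a double bond. C8-C9 drops to a single bond. C1-O3 rises to a triple bond. What stands on the right, then? Two molecules: carbon monoxide, made of C1 and O3, and the six-membered ring on its own, a diene whose inner carbons C8 and C9 still bear the bromine and the methoxy group.

Counted from the reactant at its lowest located minimum; in this class one molecule passes through the saddle point; all at B3LYP-D3(BJ)/def2-SVP in the gas phase, the geometries and harmonic frequencies too. Zero-point energy is what a molecule's vibrations keep at absolute zero; a barrier takes in its change from starting point to saddle point. This reaction's barrier: 34.9 kcal/mol in electronic energy, 32.3 kcal/mol with zero-point energy; the correction is -2.6 kcal/mol. Four in five of 383 counted reactions of the class show a correction from -2.8 kcal/mol to -2.3 kcal/mol, median -2.5 kcal/mol. What to try on a further reaction of the class: take off 2.5 kcal/mol, allow a margin of 0.3 kcal/mol; at least four cases in five stayed inside that. 34.9 kcal/mol less 2.5 kcal/mol leaves 32.4 kcal/mol; computed: 32.3 kcal/mol; the gap, 0.1 kcal/mol, lies inside the margin.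

How often such an estimate holds was counted on some computed cases of the class; for further cases it may hold less often.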